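In `OC[C:4](=[O:1])[CH:5](O)[O:8]O` the ketone carbon C4 carries a hydroxymethyl group on one side and the carbon C5 on the other. C5 in turn bears a hydrogen, a hydroxyl group and the hydroperoxy group, which is attached through O8. The carbonyl oxygen O1 and the peroxy oxygen O8 thus stand on neighbouring carbons. The product `OC[C:4]1([O:8]O)[O:1][CH:5]1O` holds a three-membered ring built from the two carbons and the former carbonyl oxygen, and the hydroperoxy group now stands on the other carbon.

Reading the two structures against each other gives the bond changes. C5-O8 breaks. C4-O8 forms. C5-O1 forms, and C4-O1 drops to a single bond. The hydroperoxy group therefore migrates from one carbon to its neighbour while the carbonyl oxygen closes the small ring in the opposite direction. At the saddle point the reacting atoms form a ring of four atoms.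

How high is the barrier for such an exchange, and how much does the number depend on the level at which it is evaluated? The saddle point and the minima on both sides were optimised at B3LYP-D3(BJ)/def2-SVP; every other level enters as a single point on those geometries. As to conventions, barriers are counted from the minimum at the reactant end of the path; unless something else is named they are given in electronic energy, in the gas phase, at B3LYP-D3(BJ)/def2-SVP.

For this rearrangement the calculation finds a 52.0 kcal/mol barrier in electronic energy above the minimum at the reactant end of the path at B3LYP-D3(BJ)/def2-SVP in the gas phase. The product side is described by a reaction energy in electronic energy between the minima at the two ends of the path at B3LYP-D3(BJ)/def2-SVP in the gas phase that comes to 17.2 kcal/mol.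

What does the dispersion term contribute? Leaving it out yields a 52.2 kcal/mol barrier in electronic energy above the minimum at the reactant end of the path at B3LYP/def2-SVP//B3LYP-D3(BJ)/def2-SVP in the gas phase, and at B3LYP-D3(BJ)/def2-SVP, in electronic energy, the D3(BJ) dispersion term moves the barrier, counted from the minimum at the reactant end of the path, by 0.2 kcal/mol, which counts as about the same. The accompanying quantity is a reaction energy in electronic energy between the minima at the two ends of the path at B3LYP/def2-SVP//B3LYP-D3(BJ)/def2-SVP in the gas phase that comes to 16.8 kcal/mol.

The next level in the series provides a 57.2 kcal/mol barrier in electronic energy above the minimum at the reactant end of the path at M06-2X/def2-TZVP//B3LYP-D3(BJ)/def2-SVP in the gas phase. Here set against B3LYP-D3(BJ)/def2-SVP, M06-2X/def2-TZVP//B3LYP-D3(BJ)/def2-SVP raises the barrier, counted from the minimum at the reactant end of the path, by 5.2 kcal/mol, both in electronic energy in the gas phase. The two minima are separated by a reaction energy in electronic energy between the minima at the two ends of the path at M06-2X/def2-TZVP//B3LYP-D3(BJ)/def2-SVP in the gas phase that comes to 12.6 kcal/mol.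

The remaining level returns a 54.1 kcal/mol barrier in electronic energy above the minimum at the reactant end of the path at ωB97M-V/def2-TZVP//B3LYP-D3(BJ)/def2-SVP in the gas phase, along with a reaction energy in electronic energy between the minima at the two ends of the path at ωB97M-V/def2-TZVP//B3LYP-D3(BJ)/def2-SVP in the gas phase that comes to 14.4 kcal/mol. For the comparison with the geometry's own level, set against B3LYP-D3(BJ)/def2-SVP, ωB97M-V/def2-TZVP//B3LYP-D3(BJ)/def2-SVP raises the barrier, counted from the minimum at the reactant end of the path, by 2.1 kcal/mol, both in electronic energy in the gas phase.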